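Let us begin with what is drawn on the board: `CC/[CH:4]=[CH:2]/[CH:6]=[CH2:8].c1coc(C[CH:3]=[O:5])c1>>CC[C@@H:4]1[CH:2]=[CH:6][CH2:8][C@H:3](Cc2ccco2)[O:5]1`. C4 and C8 are the two ends of the diene. An ethyl group sits on C4, and C8 is a plain methylene end. On the other molecule, C3 is the aldehyde carbon, double-bonded to O5, and it carries a methylene group that links it to the furan ring.

As drawn, from left to right, this step is a hetero-Diels-Alder reaction of a diene with a heterodienophile.

We can read the bond changes straight off the two sides. C8-C3 forms and C4-O5 forms, so a ring closes through O5. In the drawing, C8-C6 drops to a single bond, C2-C4 drops to a single bond, C3-O5 drops to a single bond, and C6-C2 rises to a double bond.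

The saddle point and the minima on both sides are optimised at B3LYP-D3(BJ)/def2-SVP. At that saddle point the reacting atoms form a ring of six atoms, and the transition state is endo. Each of the other levels is a single point on those geometries.

So we put two questions on the board. How high is the barrier at the level of the geometry itself? And how far from that number does the barrier stand at each of the other levels?

Energies are given in electronic energy at B3LYP-D3(BJ)/def2-SVP in the gas phase and a barrier is counted from the separated molecules, unless something else is named. The calculation gives a barrier of 14.8 kcal/mol in electronic energy above the separated molecules at B3LYP-D3(BJ)/def2-SVP in the gas phase. For the step as a whole we write down a reaction energy of -29.1 kcal/mol in electronic energy between the separate, relaxed molecules of the two sides at B3LYP-D3(BJ)/def2-SVP in the gas phase.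

The first single point on those geometries yields a barrier of 17.1 kcal/mol in electronic energy above the separated molecules at M06-2X/6-31G(d)//B3LYP-D3(BJ)/def2-SVP in the gas phase. For the whole step we note a reaction energy of -36.3 kcal/mol in electronic energy between the separate, relaxed molecules of the two sides at M06-2X/6-31G(d)//B3LYP-D3(BJ)/def2-SVP in the gas phase. With B3LYP-D3(BJ)/def2-SVP as the reference, M06-2X/6-31G(d)//B3LYP-D3(BJ)/def2-SVP gives a barrier, counted from the separated molecules, that is 2.3 kcal/mol higher, in electronic energy in the gas phase.

The next single point on those geometries brings a barrier of 21.6 kcal/mol in electronic energy above the separated molecules at ωB97X-D/def2-TZVP//B3LYP-D3(BJ)/def2-SVP in the gas phase. The whole step comes to a reaction energy of -29.2 kcal/mol in electronic energy between the separate, relaxed molecules of the two sides at ωB97X-D/def2-TZVP//B3LYP-D3(BJ)/def2-SVP in the gas phase. With B3LYP-D3(BJ)/def2-SVP as the reference, ωB97X-D/def2-TZVP//B3LYP-D3(BJ)/def2-SVP gives a barrier, counted from the separated molecules, that is 6.8 kcal/mol higher, in electronic energy in the gas phase.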